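Start with the ring as drawn, `[n:6]1[cH:8][o:3][cH:2][c:5]1[OH:7]`. It has five members: N6, C8, O3, C2 and C5. The hydroxyl oxygen O7 hangs on C5, the carbon that sits between N6 and C2. C2 carries one hydrogen and is tied to the ring oxygen O3. C8 also carries one hydrogen and sits between O3 and N6.

Now the product, `[N:6]([CH:8]=[O:3])=[C:5]=[CH:2][OH:7]`. It is an open chain. The hydroxyl group has moved one carbon along, and the ring oxygen has let go of C2. In terms of bonds, O7-C2 forms, O7-C5 breaks, and C2-O3 breaks. With that, O3 ends up as the oxygen of a formyl group on C8, still attached to N6, and C5 stands in the middle of a cumulated chain between N6 and C2. At the saddle point the reacting atoms form a ring of six atoms.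

So a hydroxyl group migrates between neighbouring carbons while a ring opens, all in the same step. How high is the barrier for such a move? And how much does the answer depend on the level chosen for the energy?

A word on conventions comes in here: unless something else is named, an energy here is an electronic energy at B3LYP-D3(BJ)/def2-SVP in the gas phase, and a barrier is counted from the minimum at the reactant end of the path. The saddle point and the minima on both sides of it were located at that level, and the other levels are single points on those structures.

For the climb out of the hydroxy heterocycle the calculation gives an 89.5 kcal/mol barrier in electronic energy above the minimum at the reactant end of the path at B3LYP-D3(BJ)/def2-SVP in the gas phase. The open-chain product comes with a 37.3 kcal/mol reaction energy in electronic energy between the minima at the two ends of the path at B3LYP-D3(BJ)/def2-SVP in the gas phase.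

What remains when the dispersion term is left off? The calculation then gives an 89.4 kcal/mol barrier in electronic energy above the minimum at the reactant end of the path at B3LYP/def2-SVP//B3LYP-D3(BJ)/def2-SVP in the gas phase, and for the chain it gives a 36.5 kcal/mol reaction energy in electronic energy between the minima at the two ends of the path at B3LYP/def2-SVP//B3LYP-D3(BJ)/def2-SVP in the gas phase. Put as a shift, at B3LYP-D3(BJ)/def2-SVP, in electronic energy, the D3(BJ) dispersion term moves the barrier, counted from the minimum at the reactant end of the path, by 0.1 kcal/mol, which counts as about the same.

What does the third level make of the same step? Here the calculation gives an 88.8 kcal/mol barrier in electronic energy above the minimum at the reactant end of the path at ωB97M-V/def2-TZVP//B3LYP-D3(BJ)/def2-SVP in the gas phase. The ring opening comes out with a 39.4 kcal/mol reaction energy in electronic energy between the minima at the two ends of the path at ωB97M-V/def2-TZVP//B3LYP-D3(BJ)/def2-SVP in the gas phase. As for the barrier, going from B3LYP-D3(BJ)/def2-SVP to ωB97M-V/def2-TZVP//B3LYP-D3(BJ)/def2-SVP, in electronic energy in the gas phase, moves the barrier, counted from the minimum at the reactant end of the path, by 0.8 kcal/mol, which counts as about the same.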